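What happens, bond by bond, when this azide meets this alkene?

Let us take it slowly and start at the reactant end of the path, with the two structures exactly as they are drawn. Here is the whole reaction, with the reacting atoms numbered: `N#Cc1cccc([N:1]=[N+:7]=[N-:3])c1.C[Se][CH:4]=[CH2:8]>>C[Se][C@@H:4]1[N:1](c2cccc(C#N)c2)[N:7]=[N:3][CH2:8]1`. The step drawn here, read from left to right, is a 1,3-dipolar cycloaddition of an azide to an alkene.

Read the left side atom by atom. In the azide, the chain N1, N7, N3 hangs on a benzene ring through N1, and the same ring carries a cyano group in the meta position. N7 bears the formal positive charge and N3 the formal negative one. In the alkene, C4 and C8 share the double bond; C4 carries a selenium atom with its methyl group, and C8 is a methylene end.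

Now read the right side. N1 is bonded to C4, N3 is bonded to C8, and the five atoms N1, N7, N3, C8 and C4 make up a ring. N1 still holds the benzene ring, and the selenium atom still sits on C4. So two bonds form, N1-C4 and N3-C8. C4-C8 drops to a single bond, and N1-N7 drops to a single bond. Both new bonds join the ends of the azide chain to the two carbons of the alkene.

From here on two conventions apply. The setting, unless another is named: electronic energy, B3LYP-D3(BJ)/def2-SVP, the gas phase, with a barrier measured from the complex of the two partners. By bond order is meant the Wiberg bond order in the IAO basis.

Keep your eye on the pair N1-C4 and N3-C8, the same two at every point that comes. Once 3% of the stretch of the path in which the bonds change lies behind, the electronic energy at B3LYP-D3(BJ)/def2-SVP in the gas phase has come to 10.9 kcal/mol above the complex of the two partners; N1-C4 measures 2.61 Å (bond order 0.05), N3-C8 measures 2.53 Å (0.07).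

The next thing to ask concerns the top of the climb. Where does the transition state lie? The transition state is reached at 39% of the stretch of the path in which the bonds change. In the calculation, the climb to it comes out as a barrier of 19.6 kcal/mol at B3LYP-D3(BJ)/def2-SVP in the gas phase, in electronic energy, above the complex of the two partners, with a barrier of 24.7 kcal/mol at ωB97M-V/def2-TZVP//B3LYP-D3(BJ)/def2-SVP in the gas phase, in electronic energy, above the complex of the two partners beside it.

Now compare the two new bonds at that point. Which has come further? At the transition state, N3-C8 is further along than N1-C4. How far have the two of them come by then? The two forming bonds have made 34% of their change in bond order at the transition state, on average: by that measure (under 40% early, over 60% late) it is early; where it lies on the way, in per cent of the stretch, is another measure.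

Do N1-C4 and N3-C8 change together or one after the other? Along the path N1-C4 lags behind N3-C8. At which points of the stretch does each of them reach the middle of its change? N3-C8 reaches half of its change at 44% of the stretch of the path in which the bonds change, and N1-C4 reaches half of its change at 63% of that stretch. Along the path the bonds change in one stage.

Now come back to the same two pairs of atoms, N1 with C4 and N3 with C8, on the product side of the transition state. Once 99% of the stretch of the path in which the bonds change lies behind, the electronic energy at B3LYP-D3(BJ)/def2-SVP in the gas phase has come to 13.3 kcal/mol below the complex of the two partners; N1-C4 measures 1.58 Å (bond order 0.90), N3-C8 measures 1.48 Å (0.99). At 99% of that stretch the path is not yet at its end: the energy there lies 9.7 kcal/mol above the minimum at the product end of the path. The step as a whole has a -23.0 kcal/mol reaction energy at B3LYP-D3(BJ)/def2-SVP in the gas phase, in electronic energy, between the minima at the two ends of the path.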